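A: How high is the barrier in this step?

B: Let us read the drawing before we come to that. `[Ni:4]([Cl:6])(<-[P:1](C(C)(C)C)(C(C)(C)C)C)[CH2:2][CH2:5]c1c(-n2c(c3c(nc(s3)NCCC)nc2)=O)c(C)ccc1>>[NiH:4]<-1(<-[P:1](C(C)(C)C)(C)C(C)(C)C)(<-[CH2:2]=[CH:5]1c1cccc(C)c1-n1c(=O)c2c(nc(NCCC)s2)nc1)[Cl:6]`

A: What are we looking at?

B: The step is the loss of a beta hydrogen from a nickel alkyl to the metal. Ni4 holds C2, C2 is bonded to C5, and C5 carries H5 and a benzene ring. On the ring carbon to one side of that bond sits the nitrogen of a pyrimidinone fused to a thiazole, with a methyl group one carbon further along the benzene ring. The carbonyl group of the pyrimidinone stands next to that nitrogen, and the thiazole bears a propylamino group. Both geometries and energies were produced by OrbMol v2 (a neural network potential).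

A: What else sits on the metal?

B: In the starting complex Ni4 carries di-tert-butylmethylphosphine and chloride.

A: Which atoms take part in the change?

B: As drawn, Ni4-H5 forms, and C5-H5 breaks; C5 joins Ni4 as part of the bound alkene. C2 and C5 stay bonded to each other, and the benzene ring stays on C5.

A: Does the drawing leave anything open at the start?

B: The drawing omits it, but at the start H5 and C5 are already held by Ni4, an agostic contact.

A: And what do the marks in the drawing stand for?

B: An arrow in the drawing marks a ligand atom that lends electrons to the metal, and neighbouring carbons with arrows are held side-on as one unit.

A: Which groups stand opposite each other on the metal?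

B: At the start C2 stands across Ni4 from P1, at the end the former H5 from Cl6; rearranged forms were not examined.

A: Which spin state was taken?

B: All three points were computed with paired spins, as a singlet.

A: Is this the whole cycle?

B: This is a single step of the cycle, from a complex taken as already formed.

A: Then walk me through the shapes, beginning with the carbon that gives up its hydrogen.

B: In the starting form C5-H5 is 1.23 Å. In the starting form Ni4-C5 stands at 2.11 Å.

A: And how does H5 travel to the metal?

B: In the starting form Ni4-H5 is 1.61 Å, at the top of the barrier 1.45 Å, in the final form 1.44 Å. No length is given for C5-H5 in the transition structure, where the method is less sure.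

A: What do the other bonds to the metal do along the way?

B: Ni4-C2 is 1.88 Å in the starting form and 2.00 Å at the top of the barrier. Ni4-P1 passes from 2.27 Å through 2.20 Å at the top of the barrier to 2.15 Å. Ni4-Cl6 goes from 2.17 Å in the starting form to 2.21 Å at the top of the barrier and to 2.24 Å in the final form.

A: And the bond between the two carbons of the chain?

B: In the starting form C2-C5 is 1.47 Å, at the top of the barrier 1.40 Å, in the final form 1.36 Å.

A: Now back to my opening question, with the energies.

B: OrbMol v2 was fitted to ωB97M-V/def2-TZVPD; a small network trained at that level on similar steps corrected the electronic energies. The electronic energies include no zero-point energy, and a hydrogen moves in this step. Gas-phase electronic energy is meant, measured from the first minimum. The step climbs a 2.4 kcal/mol barrier. One initial conformer stands behind the barrier.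

A: How do the two ends of the step compare?

B: End minus start comes to 0.4 kcal/mol, and the two count as level. In one direction, forward or back, the barrier is near the method's error.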